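On seeing `C1C[N+:8]([O-:7])=[CH:5]C1.C1COC(C[C:6]#[CH:2])O1>>C1C[N:8]2[O:7][C:6](CC3OCCO3)=[CH:2][C@@H:5]2C1`, the forecaster thought that neither molecule carried a strongly polarizing group on its reacting atoms. The step drawn here, read from left to right, is a 1,3-dipolar cycloaddition of a nitrone to an alkyne. Partner A is `[O-:7][N+:8]1=[CH:5]CCC1`, which bears C5, O7 and N8, and partner B is `[CH:2]#[C:6]CC1OCCO1`, which bears C2 and C6.

The forecaster reasoned that partner B would have to bend away from linearity and that C5 would have to pyramidalize. Those distortions should set the height of the barrier, and the stiffness of an alkyne should push it up further. Counted from the complex of the two partners, the barrier was expected to be of ordinary size for an unactivated pair. For the geometry, the forecaster argued that C2 was the less hindered and more nucleophilic end of partner B. C5-C2 should therefore be clearly the shorter forming bond at the transition state, while O7-C6 should stay longer because the oxygen end would lag. Both bonds were expected to stay well above their final single-bond lengths. On the look of the transition state, the forecaster reasoned that a strongly exothermic step should not have a late one. It pictured the alkyne only partly bent and bond formation moderately advanced, and it concluded that the transition state would be central.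

Now to the optimised saddle point. The path runs in one stage, through a saddle point with a single imaginary frequency of 440i cm-1. At that point the structure has C5-C2 at 2.15 Å at the transition state, and the forecast of 2.22 Å for C5-C2 proved 0.07 Å too long, which counts as a hit. The oxygen side of the ring shows O7-C6 at 2.14 Å; the forecast of 2.38 Å for O7-C6 proved 0.24 Å too long. In the product the ring carries C5-C2 at 1.50 Å at the product end of the path and O7-C6 at 1.36 Å.

Next, the electrons. Charges are IAO charges and bond orders are Wiberg bond orders in the IAO basis, at B3LYP-D3(BJ)/def2-SVP. Of the forming bonds, the bond order of C5-C2 at the transition state, 0.36, is larger than that of O7-C6, 0.30. On the reactant side of the ledger, the saddle point keeps C5-N8 with a bond order of 1.35 at the transition state, C2-C6 with a bond order of 2.48 and O7-N8 with a bond order of 1.23. The two forming bonds have made 32% of their change in bond order on average. The blind forecast that the transition state would be central does not hold: the transition state is early.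

Charge is the next thing to check. Partner A has given up 0.04 e of charge at the transition state, and partner B has taken up 0.04 e of charge at the transition state. On the oxygen end of partner A, the path goes from -0.53 e on O7 at the reactant end of the path to -0.45 e on O7 at the transition state. Its carbon end runs from -0.09 e on C5 at the reactant end of the path to -0.03 e on C5 at the transition state.

For the energy side, energies are given in electronic energy at ωB97M-V/def2-TZVP//B3LYP-D3(BJ)/def2-SVP in the gas phase and a barrier is counted from the complex of the two partners, unless something else is named. Partner A has the HOMO of partner A at -5.8 eV at B3LYP-D3(BJ)/def2-SVP and the LUMO of partner A at -0.4 eV at B3LYP-D3(BJ)/def2-SVP. Partner B has the HOMO of partner B at -7.0 eV at B3LYP-D3(BJ)/def2-SVP and the LUMO of partner B at 1.0 eV at B3LYP-D3(BJ)/def2-SVP. Across the pair, the frontier orbitals are separated by a gap of 6.8 eV from the HOMO of partner A to the LUMO of partner B at B3LYP-D3(BJ)/def2-SVP and a gap of 6.6 eV from the HOMO of partner B to the LUMO of partner A at B3LYP-D3(BJ)/def2-SVP. The electronic distortion energy of partner A at B3LYP-D3(BJ)/def2-SVP in the gas phase, 14.6 kcal/mol, is larger than that of partner B, 12.6 kcal/mol. Against those costs stands an electronic interaction energy of -21.5 kcal/mol between the two distorted partners at the transition state at B3LYP-D3(BJ)/def2-SVP in the gas phase. The step as a whole carries a -41.2 kcal/mol reaction energy in electronic energy between the minima at the two ends of the path at ωB97M-V/def2-TZVP//B3LYP-D3(BJ)/def2-SVP in the gas phase.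

Last comes the climb itself: the calculation gives a barrier of 21.7 kcal/mol in electronic energy above the complex of the two partners at ωB97M-V/def2-TZVP//B3LYP-D3(BJ)/def2-SVP in the gas phase. The blind forecast of 15.5 kcal/mol for the barrier in electronic energy above the complex of the two partners at ωB97M-V/def2-TZVP//B3LYP-D3(BJ)/def2-SVP in the gas phase proved 6.2 kcal/mol too low.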